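`[H]/[N:4]=[CH:2]/[N:7](C)[CH:6]=[O:8]`

N4-H6 has to form, while C6-H6 and N7-C6 have to break. That is what the drawn structures of `[H]/[N:4]=[CH:2]/[N:7](C)[CH:6]=[O:8]>>[O+:8]#[C-:6].C/[N:7]=[CH:2]/[NH2:4]` demand: the formyl group on N7 of `[H]/[N:4]=[CH:2]/[N:7](C)[CH:6]=[O:8]` gives up its hydrogen H6 to the imine nitrogen N4 and leaves as `[C-]#[O+]`, and what remains is `C/N=C/N`.

What else changes in the drawing? C2-N4 drops to a single bond and N7-C2 rises to a double bond, so the double bond moves across C2 from one nitrogen to the other. In the departing fragment C6-O8 is drawn double on the reactant side and triple on the product side.

What shape do the reacting atoms take at the saddle point? H6 has to pass from C6 to N4, and these two are linked through N7 and C2. Five of the six named atoms form a ring there: N4, C2, N7, C6 and H6. O8 stands outside it, and with it the changing bond C6-O8.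

Where do the geometries come from? The saddle point and the minima on both sides were optimised at B3LYP-D3(BJ)/def2-SVP in the gas phase; every other level is a single point on those structures. A convention is needed for the energies: barriers are counted from the minimum at the reactant end of the path; unless something else is named they are given in electronic energy, in the gas phase, at B3LYP-D3(BJ)/def2-SVP.

How high is the barrier at each of the three levels? The answer of the calculation is that with the saddle point and the minima on both sides kept as optimised at B3LYP-D3(BJ)/def2-SVP, the barrier in electronic energy above the minimum at the reactant end of the path in the gas phase comes to 42.1 kcal/mol at B3LYP-D3(BJ)/def2-SVP, 42.1 kcal/mol at B3LYP/def2-SVP and 43.3 kcal/mol at ωB97M-V/def2-TZVP.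

What separates the two ends of the path? At the geometry's own level there is a reaction energy of 15.4 kcal/mol in electronic energy between the minima at the two ends of the path at B3LYP-D3(BJ)/def2-SVP in the gas phase. Next comes a reaction energy of 14.2 kcal/mol in electronic energy between the minima at the two ends of the path at B3LYP/def2-SVP//B3LYP-D3(BJ)/def2-SVP in the gas phase. The third level yields a reaction energy of 8.2 kcal/mol in electronic energy between the minima at the two ends of the path at ωB97M-V/def2-TZVP//B3LYP-D3(BJ)/def2-SVP in the gas phase.

How does each single-point barrier stand against the geometry's own level? Set against B3LYP-D3(BJ)/def2-SVP, B3LYP/def2-SVP//B3LYP-D3(BJ)/def2-SVP moves the barrier, counted from the minimum at the reactant end of the path, by 0.1 kcal/mol, which counts as about the same, both in electronic energy in the gas phase. Set against B3LYP-D3(BJ)/def2-SVP, ωB97M-V/def2-TZVP//B3LYP-D3(BJ)/def2-SVP raises the barrier, counted from the minimum at the reactant end of the path, by 1.1 kcal/mol, both in electronic energy in the gas phase.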